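The structures as drawn, `CO[C:5](=O)[C@@:6]1(C)[CH:1]=[CH:9][C:7](N(C)C(C)=O)=[CH:2]1>>CO[C:5](=O)[C@@H:1]1[C:6](C)=[CH:2][C:7](N(C)C(C)=O)=[CH:9]1`, show a five-membered ring in which C6 is the one saturated ring carbon, and it is quaternary. C6 carries a methyl group and the ester group, the latter through its carbonyl carbon C5. The ring neighbours of C6 are C1 and C2, each an alkene carbon with one hydrogen. Across the ring, C7 carries an amide nitrogen that bears a methyl group and an acetyl group.

On the product side, C5 stands on C1, which keeps its hydrogen and is now the saturated ring carbon, and the methyl group stays on C6. C5-C1 forms and C5-C6 breaks. C6-C2 and C9-C7 rise to double bonds, and C1-C9 and C7-C2 drop to single bonds.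

The step drawn here, read from left to right, is a [1,5]-sigmatropic shift of an acyl group around a cyclopentadiene ring.

The forecaster pictured C5 bridging C1 and C6 at the saddle point. It reasoned that the carbonyl oxygen could share in the electron shuffling. The forecaster concluded that an ester group should migrate more easily than a simple alkyl group, and that its barrier should lie near that of a hydrogen shift in the same ring. For the two ends of the step, the forecaster expected the product to gain from losing the quaternary centre. It also expected a gain from placing the methyl group on an alkene carbon. The forecaster judged that the ester group and the nitrogen at C7 would give no difference between the two sides. It concluded that the step should run modestly downhill.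

What follows is electronic energy at ωB97M-V/def2-TZVP on geometries from B3LYP-D3(BJ)/def2-SVP in the gas phase wherever nothing else is named, with each barrier counted from the reactant at its lowest located minimum.

The calculation assigns the step a 29.9 kcal/mol barrier in electronic energy above the reactant at its lowest located minimum at ωB97M-V/def2-TZVP//B3LYP-D3(BJ)/def2-SVP in the gas phase.

The blind forecast of 26.0 kcal/mol for the barrier in electronic energy above the reactant at its lowest located minimum at ωB97M-V/def2-TZVP//B3LYP-D3(BJ)/def2-SVP in the gas phase lies 3.9 kcal/mol under the calculated value.

Zero-point energy comes next, with a 28.7 kcal/mol barrier in electronic energy with zero-point energy above the reactant at its lowest located minimum at ωB97M-V/def2-TZVP//B3LYP-D3(BJ)/def2-SVP in the gas phase.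

The enthalpy of activation is the enthalpy difference between the transition state and the reactant, which includes zero-point and thermal energy along with the pressure-volume term.

For this quantity the step shows a 28.5 kcal/mol barrier in enthalpy above the reactant at its lowest located minimum at ωB97M-V/def2-TZVP//B3LYP-D3(BJ)/def2-SVP in the gas phase.

Turning to free energy, the step has a 29.7 kcal/mol barrier in free energy (harmonic, 1 atm) above the reactant at its lowest located minimum at ωB97M-V/def2-TZVP//B3LYP-D3(BJ)/def2-SVP in the gas phase.

The change of standard state appears as a 29.7 kcal/mol barrier in free energy (harmonic, 1 M) above the reactant at its lowest located minimum at ωB97M-V/def2-TZVP//B3LYP-D3(BJ)/def2-SVP in the gas phase.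

The treatment of the low modes brings in a 29.0 kcal/mol barrier in free energy (low modes after Grimme, 1 atm) above the reactant at its lowest located minimum at ωB97M-V/def2-TZVP//B3LYP-D3(BJ)/def2-SVP in the gas phase.

With both choices made, the figure is a 29.0 kcal/mol barrier in free energy (low modes after Grimme, 1 M) above the reactant at its lowest located minimum at ωB97M-V/def2-TZVP//B3LYP-D3(BJ)/def2-SVP in the gas phase.

The minimum at the reactant end of the path is a starting point of its own, and from it the count stands at a 29.6 kcal/mol barrier in electronic energy above the minimum at the reactant end of the path at ωB97M-V/def2-TZVP//B3LYP-D3(BJ)/def2-SVP in the gas phase.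

The step ends with a reaction energy of -3.3 kcal/mol in electronic energy between the minima at the two ends of the path at ωB97M-V/def2-TZVP//B3LYP-D3(BJ)/def2-SVP in the gas phase.

The separate molecules show a reaction energy of -2.9 kcal/mol in electronic energy between the separate, relaxed molecules of the two sides at ωB97M-V/def2-TZVP//B3LYP-D3(BJ)/def2-SVP in the gas phase.

The geometry method gives a reaction energy of -4.6 kcal/mol in electronic energy between the minima at the two ends of the path at B3LYP-D3(BJ)/def2-SVP in the gas phase.

The blind forecast of -3.0 kcal/mol for the reaction energy in electronic energy between the separate, relaxed molecules of the two sides at ωB97M-V/def2-TZVP//B3LYP-D3(BJ)/def2-SVP in the gas phase lies 0.1 kcal/mol under the calculated value and counts as a hit.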